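Let me start with what is drawn. One molecule is `CC(=O)[N-:6][N+:4](C)=[CH2:3]`. C3 is a bare methylene end, double-bonded to N4. N4 carries a methyl group and the formal positive charge. N6 sits next to N4, carries the formal negative charge and bears an acetyl group. The other molecule is `CS[C:9]#[CH:7]`. C9 carries a methylthio group through sulfur. C7 carries a hydrogen. A triple bond joins C7 and C9.

Now the fork. C3 and N6 are the two ends that must reach the two alkyne carbons. I see two ways to do that. In the substituted carbon at carbon path, C3-C9 forms and N6-C7 forms, giving `CS[C:9]1=[CH:7][N:6](C(C)=O)[N:4](C)[CH2:3]1`. In the substituted carbon at nitrogen path, C3-C7 forms and N6-C9 forms, giving `CS[C:9]1=[CH:7][CH2:3][N:4](C)[N:6]1C(C)=O`. In both, C3-N4 drops to a single bond and C7-C9 drops to a double bond. Each product is a five-membered ring. The bonds differ, and the place of the methylthio group differs with them.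

What should one expect from the structures? The forecaster reasoned that the acetyl group would pull density away from N6. It reasoned that the filled orbital of the alkyne would then pair with the empty orbital of the other molecule. The forecaster expected the sulfur lone pair to weight that filled orbital on C7. It thought that the empty orbital would be largest on C3. Matching large with large would put C3 against C7 and N6 against C9. The forecaster pictured N6 as a nucleophilic end attacking the carbon that sulfur could stabilize. It reasoned that the opposite orientation would be a mismatch. The forecaster expected that the substituted carbon at nitrogen path would have the lower barrier.

Barriers are counted from the separated molecules; unless something else is named they are given in electronic energy, in the gas phase, at ωB97M-V/def2-TZVP//B3LYP-D3(BJ)/def2-SVP. On the two barriers, the blind forecast that the substituted carbon at nitrogen path would have the lower barrier does not hold: the barrier in electronic energy above the separated molecules at ωB97M-V/def2-TZVP//B3LYP-D3(BJ)/def2-SVP in the gas phase on the substituted carbon at nitrogen path, 8.9 kcal/mol, and that on the substituted carbon at carbon path, 9.7 kcal/mol, are about the same.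

I go to the transition states now, one path at a time. The charges are IAO charges and the bond orders are of Wiberg's kind, in the IAO basis, at B3LYP-D3(BJ)/def2-SVP. I take the orientation with C3 on C9. C3-C9 stands at 23% of its change in bond order at the transition state of the substituted carbon at carbon path, and N6-C7 stands at 25% of its change in bond order. At the transition state of the substituted carbon at carbon path, N6-C7 and C3-C9 are about equally far along. Now the orientation with C3 on C7. C3-C7 stands at 37% of its change in bond order at the transition state of the substituted carbon at nitrogen path, and N6-C9 stands at 12% of its change in bond order. At the transition state of the substituted carbon at nitrogen path, C3-C7 is further along than N6-C9. Where do the two saddle points stand on their paths? The transition state is early in both paths.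

Now I set barrier against barrier. The barrier in electronic energy above the separated molecules at ωB97M-V/def2-TZVP//B3LYP-D3(BJ)/def2-SVP in the gas phase of the substituted carbon at carbon path and that of the substituted carbon at nitrogen path lie 0.8 kcal/mol apart, which counts as about the same. The substituted carbon at nitrogen path and the substituted carbon at carbon path lie too close to name a winner.

What differs at the transition states? I go through the charges atom by atom. At the methylene end, the charge on C3 at the transition state of the substituted carbon at nitrogen path, -0.16 e, and that at the transition state of the substituted carbon at carbon path, -0.15 e, are about the same. At the acylated nitrogen, the charge on N6 at the transition state of the substituted carbon at nitrogen path, -0.38 e, is more negative than that at the transition state of the substituted carbon at carbon path, -0.30 e. On the alkyne side, I read C7 with a charge of -0.23 e at the transition state of the substituted carbon at nitrogen path and C9 with a charge of -0.21 e. For the other orientation, I read C9 with a charge of -0.26 e at the transition state of the substituted carbon at carbon path and C7 with a charge of -0.20 e.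

I move on to the two ring products. The reaction energy in electronic energy between the separate, relaxed molecules of the two sides at ωB97M-V/def2-TZVP//B3LYP-D3(BJ)/def2-SVP in the gas phase on the substituted carbon at nitrogen path, -61.6 kcal/mol, is higher than that on the substituted carbon at carbon path, -64.6 kcal/mol.

One check remains, the barriers at the level used for the geometries. The barrier in electronic energy above the separated molecules at B3LYP-D3(BJ)/def2-SVP in the gas phase on the substituted carbon at carbon path, 4.9 kcal/mol, is higher than that on the substituted carbon at nitrogen path, 1.4 kcal/mol.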